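Which bonds have to be made and broken in `c1ccc(-[c:6]2[n:1][n:7][n:4](-c3cccnc3)[n:5]2)cc1>>c1ccc([C:6]#[N+:5][N-:4]c2cccnc2)cc1.[N:1]#[N:7]`? Two bonds must break: C6-N1 and N4-N7. Two others change their drawn order: C6-N5 is a ring bond on the left and a triple bond on the right, and N7-N1 is a ring bond on the left and the triple bond of a free molecule on the right. As drawn, from left to right, this step is a loss of dinitrogen from a 2,5-disubstituted tetrazole to a nitrile imine.

Now take the molecules one at a time, and begin with the reactant. What do you have in `c1ccc(-[c:6]2[n:1][n:7][n:4](-c3cccnc3)[n:5]2)cc1`? It holds a five-membered ring of one carbon and four nitrogens. Walk round it for yourself: start at C6, go to N1, on to N7, on to N4, on to N5, and back to C6.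

What sits on that ring? C6 carries a phenyl ring. N4 carries a pyridine ring, bound through a carbon that has one ring carbon between it and the pyridine nitrogen. N1, N7 and N5 carry no substituent at all. You therefore have two substituted ring atoms, and they are not neighbours: N5 stands between them on one side, N1 and N7 on the other.

Now put the two breaking bonds on that map. C6-N1 starts at the atom with the phenyl ring, and N4-N7 starts at the atom with the pyridine ring. Each of these bonds ends at a bare nitrogen, and those two bare nitrogens, N1 and N7, are bonded to each other.

What is on the right of the arrow? The larger product, `c1ccc([C:6]#[N+:5][N-:4]c2cccnc2)cc1`, is an open chain. Read along it: the phenyl ring, C6, N5, N4, the pyridine ring. The drawing puts a formal plus charge on N5 and a formal minus charge on N4. The second product, `[N:1]#[N:7]`, holds N1 and N7 and nothing else.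

Does any new bond appear between atoms that started apart? No: as drawn, no bond forms in this step. Both substituents stay on their atoms, the phenyl ring on C6 and the pyridine ring on N4.

How far a bond has come means the share that it has made of its change in Wiberg bond order between the path's two ends; energies are electronic, at B3LYP-D3(BJ)/def2-SVP, in the gas phase, counted from the minimum at the reactant end of the path. The step has a barrier of 37.1 kcal/mol and a reaction energy of +16.8 kcal/mol. The saddle point in numbers: C6-N1 1.79 Å (bond order 0.52) and N4-N7 2.22 Å (bond order 0.28). On the mean the two breaking bonds have come 69% of their way at the saddle point; the 74 steps of its class computed alike show a median of 68%, eight of ten between 67% and 71%: this step lies inside that span. Cut in two at their median reaction energy, +20.4 kcal/mol, these steps stand so: the less uphill half has its saddle points at a median of 68%, the other half at 69%: within a point of each other: in this class the two halves do not part; this step is of the less uphill half. Its class beside two others computed alike, in the order of their median reaction energies; each gives that median and the median of how far the bonds have come at the saddle points: 158 steps of the kind a 1,3-dipolar cycloaddition of an azimine to an alkyne: -51.5 kcal/mol, 30%; 195 steps of the kind a rearrangement of an isocyanide to a nitrile: -19.3 kcal/mol, 61%; this step's own class, 74 steps: +20.4 kcal/mol, 68%. On a next step of this step's class allow for 3 points to either side of the class's median: eight of ten or more of its steps lie within that.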